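How does the three-nitrogen chain of `C/N=[N+](\C)[N-]C(C)=O` add across `C#CC(F)(F)F`, and what do its two possible orientations show at their transition states?

In `CC(=O)[N-:6]/[N+:7](C)=[N:1]/C` the chain runs from N6 through N7 to N1. N6 bears the acetyl group and the formal negative charge, N7 bears a methyl group and the formal positive charge, and N1 bears the second methyl group. In `FC(F)(F)[C:4]#[CH:2]` the triple bond joins C2, the terminal carbon with its hydrogen, to C4, which bears the trifluoromethyl group. N6 and N1 are the two ends of the chain, C2 and C4 are the two ends of the triple bond, and each end of the chain can reach either carbon.

That gives a fork with two paths. Path 2 is `CC(=O)[N-:6]/[N+:7](C)=[N:1]/C.FC(F)(F)[C:4]#[CH:2]>>CC(=O)[N:6]1[N:7](C)[N:1](C)[C:4](C(F)(F)F)=[CH:2]1`: N1-C4 and N6-C2 form, and the trifluoromethyl group ends on the ring carbon next to N1 in `CC(=O)[N:6]1[CH:2]=[C:4](C(F)(F)F)[N:1](C)[N:7]1C`. Path 1 forms the other pair, N1-C2 and N6-C4, and the trifluoromethyl group ends on the ring carbon next to N6 in `CC(=O)[N:6]1[C:4](C(F)(F)F)=[CH:2][N:1](C)[N:7]1C`. Each product is a five-membered ring of N6, N7, N1 and the two alkyne carbons. On both paths the carbon-carbon triple bond ends as a double bond, and N1-N7 drops to a single bond.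

The forecaster reasoned that the trifluoromethyl group would concentrate the empty orbital of the alkyne on C2. It reasoned that the acetyl group would drain charge from N6 into its carbonyl oxygen. It expected that N1 would then carry the larger share of the highest occupied orbital of the chain. It judged that pairing N1 with C2 would give the better overlap. It argued that the trifluoromethyl group on path 2 would meet repulsion at N1 with its methyl group, and it thought that the small hydrogen at C2 would sit beside that methyl group on path 1. The forecaster expected that path 1 would have the lower barrier.

Energies are given in electronic energy at ωB97M-V/def2-TZVP//B3LYP-D3(BJ)/def2-SVP in the gas phase, unless something else is named, and a barrier is counted from the separated molecules. Turning to the barriers of the two paths, the blind forecast that path 1 would have the lower barrier does not hold: the barrier in electronic energy above the separated molecules at ωB97M-V/def2-TZVP//B3LYP-D3(BJ)/def2-SVP in the gas phase on path 2, 8.8 kcal/mol, and that on path 1, 9.6 kcal/mol, are about the same.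

The transition states come next, with the new bonds of each path in turn. For what follows, the bond orders are of Wiberg's kind, in the IAO basis and the charges are IAO charges, at B3LYP-D3(BJ)/def2-SVP. In the calculation, the transition state is early in both paths. Of the two new bonds in the first optimised structure, N1-C4 stands at 23% of its change in bond order at the transition state of path 2, and N6-C2 stands at 32% of its change in bond order. The other orientation has its own pair: N1-C2 stands at 32% of its change in bond order at the transition state of path 1, and N6-C4 stands at 24% of its change in bond order.

For the gap between the two barriers, the barrier in electronic energy above the separated molecules at ωB97M-V/def2-TZVP//B3LYP-D3(BJ)/def2-SVP in the gas phase of path 1 and that of path 2 lie 0.8 kcal/mol apart, which counts as about the same, and path 2 and path 1 lie too close to name a winner.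

The charges at the saddle points can be read atom by atom. Path 2 joins N1 to C4, with N1 with a charge of -0.15 e at the transition state of path 2 and C4 with a charge of -0.14 e. Path 1 joins N1 to C2, with N1 with a charge of -0.17 e at the transition state of path 1 and C2 with a charge of -0.14 e. At N6, the end of the chain with the acetyl group, the charge on N6 at the transition state of path 1, -0.28 e, is more negative than that at the transition state of path 2, -0.23 e.

The two computed products differ in where the trifluoromethyl group stands on the ring, and for them the reaction energy in electronic energy between the separate, relaxed molecules of the two sides at ωB97M-V/def2-TZVP//B3LYP-D3(BJ)/def2-SVP in the gas phase on path 2, -68.0 kcal/mol, and that on path 1, -67.4 kcal/mol, are about the same. One further pair of barriers remains: the barrier in electronic energy above the separated molecules at B3LYP-D3(BJ)/def2-SVP in the gas phase on path 1, 3.4 kcal/mol, is higher than that on path 2, 2.0 kcal/mol.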